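The bonds that have to be made and broken are read from the reaction as drawn: `O=[N+]([O-])c1ccc(-[c:9]2[n:6][n:8][cH:10][n:5][n:11]2)cc1.[CH:4]#[CH:3]>>O=[N+]([O-])c1ccc([C@@:9]23[N:6]=[N:8][C@@H:10]([N:5]=[N:11]2)[CH:3]=[CH:4]3)cc1`. The step drawn here, read from left to right, is a Diels-Alder reaction of an azine with an alkyne.

Two bonds form, C9-C4 and C10-C3, and no bond breaks. The azine is a six-membered ring of two carbon atoms and four nitrogen atoms, running C9, N6, N8, C10, N5, N11 and back to C9. Its two carbon atoms stand opposite each other, with a pair of adjacent nitrogen atoms on either side. C10 bears a hydrogen atom. C9 bears a phenyl ring, and that ring carries a nitro group at the position opposite its link to C9. The other molecule is ethyne: C4 and C3 are joined by a triple bond, and each bears one hydrogen atom. C4 is the alkyne carbon that bonds to C9, the ring carbon with the aryl group; C3 is the one that bonds to C10, the ring carbon with the hydrogen atom. In the azine ring, C9-N6, C9-N11, N5-C10 and N8-C10 each drop to a single bond, while N6-N8 and N11-N5 each rise to a double bond. C4-C3 drops to a double bond. What is new in the product is a bicyclic cage: C9 and C10 are its bridgeheads, linked by three bridges of two atoms, two of them nitrogen pairs and the third the carbon pair C4-C3. C9 now bears the aryl ring, N6, N11 and C4; C10 bears its hydrogen atom, N8, N5 and C3.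

Both barriers count from the separated molecules, at B3LYP-D3(BJ)/def2-SVP, with geometries and harmonic frequencies of that level, as ideal gases at 298.15 K and 1 atm each; in this class two molecules meet at the saddle point. A free energy of activation holds more than the electronic barrier: the changes in zero-point energy and thermal enthalpy, and the entropy change times minus the temperature. For this step the calculation gives 13.7 kcal/mol in electronic energy and 25.0 kcal/mol in free energy: its correction is +11.3 kcal/mol. By itself the entropy term is +11.4 kcal/mol: two molecules that moved freely are one unit at the saddle point, and that motion is now vibration. Counted over 182 of the class's steps, the correction has a median of +14.5 kcal/mol; the middle four fifths reach from +12.5 kcal/mol to +16.4 kcal/mol; the step told here lies under that range. Once 14.5 kcal/mol was added, the electronic barrier came within the margin, 2.0 kcal/mol, of the barrier in free energy in at least four of five counted steps; estimate a further step likewise. Tried on this step: 13.7 kcal/mol and 14.5 kcal/mol add up to 28.2 kcal/mol; the calculation gives 25.0 kcal/mol: 3.2 kcal/mol off, outside the margin.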